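`[NH:2]=[CH2:1].C[CH2:3][C:4](C)(C)[NH2:6]`

The bonds to be made and broken, C1-C3, N2-H6, C3-C4 and H6-N6, stand between the named atoms of `[NH:2]=[CH2:1].C[CH2:3][C:4](C)(C)[NH2:6]>>C[C:4](C)=[NH:6].C[CH2:3][CH2:1][NH2:2]`. A carbon-carbon bond forms, a hydrogen-nitrogen bond forms, a carbon-carbon bond breaks, a hydrogen-nitrogen bond breaks, a carbon-nitrogen single bond becomes a double bond and a carbon-nitrogen double bond becomes a single bond: this pattern the step shares with the other members of its class, steps that start from two molecules, all from a public data set, all recomputed at one level. Of a structure only the changing bonds, and which of them have an atom in common, decide on membership; 10 non-hydrogen atoms is the largest member's size. One partner is methanimine: its methylene carbon C1 bears two hydrogens and a double bond to N2, and N2 bears one hydrogen. The other partner is tert-amylamine: its quaternary carbon C4 bears two methyl groups, the amino nitrogen N6 and the methylene carbon C3, and C3 carries a methyl group of its own, which makes C3 and that methyl an ethyl group on C4. N6 bears two hydrogens, and H6 is the one that moves. Both partners are neutral, and neither is drawn with a ring. At the saddle point the reacting atoms C1, N2, H6, N6, C4 and C3 form a ring of six atoms. C3-C4 breaks and C1-C3 forms, and the ethyl group now stands on C1 of propylamine. H6-N6 breaks and N2-H6 forms, which leaves N2 with two hydrogens and N6 with one. C1-N2 drops to a single bond. C4-N6 rises to a double bond, and this makes the second product the imine of acetone. In this class two molecules meet at the saddle point; level, geometries and harmonic frequencies: B3LYP-D3(BJ)/def2-SVP, gas phase; both barriers count from the separated molecules. To the electronic barrier is added the change in zero-point energy, the energy that a molecule's vibrations keep even at absolute zero. The electronic barrier of this step, 60.4 kcal/mol, becomes 58.9 kcal/mol with zero-point energy: the correction amounts to -1.5 kcal/mol. Among 91 steps of this class the correction runs from -3.0 kcal/mol to -0.1 kcal/mol in four cases of five, with -1.6 kcal/mol as its median; the step told here lies inside that range. A margin of 1.5 kcal/mol around the electronic barrier less 1.6 kcal/mol took in at least four in five of these steps: keep it for a further step. Here: 60.4 kcal/mol less 1.6 kcal/mol leaves 58.8 kcal/mol, against 58.9 kcal/mol computed: 0.1 kcal/mol apart, inside the margin. This step's electronic barrier is better taken from ωB97M-V/def2-TZVP, which on the same geometries gives 73.5 kcal/mol.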